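`Br[C:9]1=[C:10](c2ccccc2)[O:5][C:6](=[O:4])[C:2]1=[O:8]`

The forecaster's first thought went to one atom of the ring in this drawing, the carbon C6: `Br[C:9]1=[C:10](c2ccccc2)[O:5][C:6](=[O:4])[C:2]1=[O:8]>>[O+:4]#[C-:6].Br[C:9]([C:10](c1ccccc1)=[O:5])=[C:2]=[O:8]`. The forecaster pictured C6 leaving with its oxygen O4 while the other four ring atoms would unfold into an open chain.

The drawing gives the frame for that thought. The ring has five atoms: C9, C10, O5, C6 and C2. C9 bears the bromine, C10 bears the phenyl group, and a double bond joins the two. C6 and C2 are both carbonyl carbons, C6 with O4 and C2 with O8, and they sit side by side in the ring. O5 links C10 to C6. Two bonds break, O5-C6 and C6-C2, and both of them are bonds to C6. On the right of the arrow, C6 and O4 stand alone as carbon monoxide, and C6-O4 goes from a double bond to a triple bond. The other atoms stay together as one molecule. There O5-C10 rises to a double bond, C9-C10 drops to a single bond and C2-C9 rises to a double bond. The bromine stays on C9 and the phenyl group stays on C10.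

The step drawn here, read from left to right, is a loss of carbon monoxide from a furan-2,3-dione to an alpha-oxoketene.

Which of the two bonds to C6 should stretch further on the way up? The forecaster reasoned that C6-C2 was already weakened by the two electron-poor carbons at its ends. O5-C6 was expected to keep an ester-type stabilisation until late on the path. The forecaster concluded that the carbon-carbon bond should be the longer of the two at the transition state. It expected that transition state to stand in the middle of the path. For the height of the climb, the forecaster reasoned that ring openings of this type demand heating, and it guessed a figure from that.

Now for the calculation, beginning with the lengths of the two bonds to C6. The starting ring has an O5-C6 distance of 1.38 Å at the reactant end of the path and a C6-C2 distance of 1.55 Å. Next on the path comes an O5-C6 distance of 2.13 Å at the transition state. The forecast of 1.80 Å for O5-C6 was 0.33 Å too short. For the bond between the two carbonyl carbons, the optimised structure has a C6-C2 distance of 2.13 Å. The forecast of 2.05 Å for C6-C2 was 0.08 Å too short, which counts as a hit.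

Lengths alone leave open how far each bond has travelled, and bond orders speak to that. Bond orders are Wiberg bond orders in the IAO basis and charges are IAO charges, at B3LYP-D3(BJ)/def2-SVP. Here the optimised structure has O5-C6 with a bond order of 0.20 at the transition state and C6-C2 with a bond order of 0.31. The leaving unit has C6-O4 with a bond order of 2.42. The open chain has O5-C10 with a bond order of 1.61, C9-C10 with a bond order of 1.15 and C2-C9 with a bond order of 1.44, and its carbonyl group has C2-O8 with a bond order of 1.98.

How far have the two breaking bonds come at this point? O5-C6 has covered 80% of the way to its product bond order, and C6-C2 has covered 64% of the way to its product bond order. The two breaking bonds have made 72% of their change in bond order on average. The blind forecast that the transition state would be central does not hold: the transition state is late.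

Turning to the two bonds side by side, at the transition state, O5-C6 is further along than C6-C2. The bond order of C6-C2 at the transition state, 0.31, is larger than that of O5-C6, 0.20. As for the sequence, along the path O5-C6 changes before C6-C2. The pair also has a synchronicity of 0.89 at the transition state. The path has a single stage.

The charges on the three ring atoms around these bonds come next. The path has a charge of 0.47 e on C6 at the reactant end of the path, then a charge of 0.26 e on C6 at the transition state. The same two points give a charge of -0.31 e on O5 at the reactant end of the path and a charge of -0.41 e on O5 at the transition state. For the third atom the calculation has a charge of 0.29 e on C2 at the reactant end of the path, then a charge of 0.42 e on C2 at the transition state.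

What remains is the energy of the step. Energies are given in free energy (low modes after Grimme, 1 atm) at ωB97M-V/def2-TZVP//B3LYP-D3(BJ)/def2-SVP in the gas phase, unless something else is named, and a barrier is counted from the minimum at the reactant end of the path. For the whole step the calculation has a 10.6 kcal/mol reaction energy in free energy (low modes after Grimme, 1 atm) between the minima at the two ends of the path at ωB97M-V/def2-TZVP//B3LYP-D3(BJ)/def2-SVP in the gas phase.

How high is the climb on the way there? A surrounding medium comes in first. Going from the gas phase to the SMD (solvation model based on density) continuum model of toluene at B3LYP-D3(BJ)/def2-SVP, in electronic energy, raises the barrier, counted from the reactant at its lowest located minimum, by 2.6 kcal/mol. Going from the gas phase to the SMD (solvation model based on density) continuum model of acetonitrile at B3LYP-D3(BJ)/def2-SVP, in electronic energy, raises the barrier, counted from the reactant at its lowest located minimum, by 3.9 kcal/mol.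

Now to the height itself. On the geometries optimised at B3LYP-D3(BJ)/def2-SVP, the saddle point's and those of the minima on both sides, the barrier in free energy (low modes after Grimme, 1 atm) above the minimum at the reactant end of the path in the gas phase comes to 31.0 kcal/mol at B3LYP-D3(BJ)/def2-SVP, 27.1 kcal/mol at B3LYP-D3(BJ)/def2-TZVP, 30.4 kcal/mol at M06-2X/def2-TZVP, 35.0 kcal/mol at ωB97X-D/def2-SVP and 28.7 kcal/mol at ωB97M-V/def2-TZVP. The blind forecast of 31.0 kcal/mol for the barrier in free energy (low modes after Grimme, 1 atm) above the minimum at the reactant end of the path at ωB97M-V/def2-TZVP//B3LYP-D3(BJ)/def2-SVP in the gas phase was 2.3 kcal/mol too high.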